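Look at what sits on the reacting atoms in `[CH:1]#[N+:7][S-:5].C[C:6](C)=[CH:9]C=O>>C[C:6]1(C)[CH:1]=[N:7][S:5][C@@H:9]1C=O`. On the left stands a chain of three atoms: C1 carries one hydrogen and a triple bond to N7, N7 bears the formal positive charge, and S5, at the other end, bears the formal negative charge. What does the other molecule offer? It offers C6 and C9, the two ends of a carbon-carbon double bond. C6 carries two methyl groups, and C9 carries one hydrogen and a formyl group.

Now read the product, `C[C:6]1(C)[CH:1]=[N:7][S:5][C@@H:9]1C=O`, atom by atom. Which end of the chain goes to which end of the double bond? The carbon end C1 is bonded to C6, the carbon with the two methyl groups, and the sulfur end S5 is bonded to C9, the carbon with the formyl group. So the new bond C1-C6 forms, and the new bond S5-C9 forms, and a ring closes. Count that ring in the product: C1, N7, S5, C9 and C6 make five atoms. In the same step C1-N7 drops to a double bond and C6-C9 drops to a single bond.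

And the formal charges? The product is drawn with none: N7 is a ring nitrogen between C1 and S5, and S5 is a ring sulfur with two single bonds. C6 now has four carbon neighbours, and C9 is drawn as a stereocentre that still holds its hydrogen and its formyl group.

Each number in a solvent rests on single points at the gas-phase geometries, in electronic energy at B3LYP-D3(BJ)/def2-SVP, and is set against the gas phase; the barrier is counted from the complex of the two partners; up to 0.5 kcal/mol counts as about the same. For this ring closure the calculation finds a barrier of 10.7 kcal/mol in the gas phase. The conductor-like model raises the barrier by 0.1 kcal/mol in acetonitrile and raises it by 0.1 kcal/mol in toluene: both count as about the same as in the gas phase. SMD raises the barrier by 0.4 kcal/mol in acetonitrile and raises it by 0.7 kcal/mol in toluene: the first counts as about the same as in the gas phase. The two continuum models part most for toluene: SMD gives a barrier 0.6 kcal/mol higher than the conductor-like model. By charge is meant the IAO charge. The labelled atoms are, as drawn, C1, N7 and S5 of the three-atom chain and C6 and C9 of the carbon-carbon double bond; at them C1-C6 and S5-C9 form, C1-N7 drops to a double bond, and C6-C9 drops to a single bond. The labelled atoms bear about as much charge, whatever its sign, at the transition state as at the reactant end of the path. Of every 100 steps computed alike whose labelled atoms bear about as much charge, signs aside, at the transition state, acetonitrile in the conductor-like model lowers the barrier in 47, leaves it about the same in 35 and raises it in 18: this step is one of the 35 with about the same barrier; in SMD acetonitrile leaves this step's barrier about the same.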